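In `C[n:1]1[n:5][n:3][c:4](-c2ccc(C3CC3)o2)[n:6]1>>C[N-:1][N+:6]#[C:4]c1ccc(C2CC2)o1.[N:5]#[N:3]`, a methyl group sits on N1, and C4 bears a furan ring through the ring carbon beside its oxygen. The other carbon beside that oxygen carries a cyclopropyl group. As drawn, from left to right, this step is a loss of dinitrogen from a 2-substituted tetrazole to a nitrile imine.

On what ring do N1 and C4 stand? It has five atoms, running N1, N5, N3, C4, N6 and closing from N6 back to N1. Four of them are nitrogen and C4 is the one carbon, so N6 lies between the two substituted ring atoms.

Which bonds break? C4-N3 breaks, and N1-N5 breaks. These two cuts open the ring on both sides of the pair N5 and N3, and that pair departs as dinitrogen, drawn with a triple bond between N5 and N3.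

What remains of the ring? An open chain of three atoms: N1, with its methyl group and a formal negative charge, is bound to N6, which has a formal positive charge, and N6 is joined to C4 by a triple bond.

The zero of every barrier is the reactant at its lowest located minimum; a solvent model enters by single points alone, on the geometries optimised in the gas phase; the level is B3LYP-D3(BJ)/def2-SVP throughout, and the kind of energy is electronic. This step has a barrier of 43.2 kcal/mol in the gas phase and one of 45.1 kcal/mol in a conductor-like polarizable continuum model of toluene: the change of medium shifts the barrier by +1.9 kcal/mol. Across the 274 steps counted in this class, the shifts centre on a median of +1.7 kcal/mol, with eight of ten inside +0.6 kcal/mol to +2.0 kcal/mol; this step is one of the counted; it lies within that span. Where a further step of this class comes in, its barrier in the gas phase plus 1.7 kcal/mol stands for the one in the conductor-like model of toluene, in most cases within 1.1 kcal/mol, the farthest that the span runs from its median; that margin is on the change of medium alone; with 1.1 kcal/mol of margin on 1.7 kcal/mol, eight cases of ten share the sign of the shift, while its size runs from +0.6 kcal/mol to +2.0 kcal/mol. For the step at hand, 43.2 kcal/mol plus 1.7 kcal/mol gives 44.9 kcal/mol; in the conductor-like model of toluene the calculation finds 45.1 kcal/mol; the two lie 0.2 kcal/mol apart, inside the margin; had nothing been added, 1.9 kcal/mol would lie between the two.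

How often such an estimate holds was counted on some computed cases of the class; for further cases it may hold less often.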